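Put yourself where the forecaster stood. You have the two structures and the bonds that change, and you know what is being asked. You have no number from the calculation. Here is the reaction as drawn: `C/[CH:2]=[CH:4]/[CH:7]=[CH:8]/Cl.CN(C)C(=O)[C:3]#[CH:9]>>CN(C)C(=O)[C:3]1=[CH:9][C@H:8](Cl)[CH:7]=[CH:4][C@@H:2]1C`. As drawn, from left to right, this step is a Diels-Alder reaction with an alkyne as the dienophile. Turning an acyl group about its bond to the alkyne carbon can give more than one saddle point, and only one of them is given here, so its barrier is not shown to be the lowest; a check of eight reactions of amide, aldehyde, trifluoromethyl ketone and diester alkynes (b3lyp-d3bj with def2-svp, up to five starts each) found two to four, the two lowest about the same in height on six, close on two. Partner A is `C/[CH:2]=[CH:4]/[CH:7]=[CH:8]/Cl`, which bears C2, C4, C7 and C8, and partner B is `[CH:9]#[C:3]C(=O)N(C)C`, which bears C3 and C9.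

Read the structures before anything else. C2 bears the methyl group, C8 the chlorine, C3 the dimethylamide group and C9 a hydrogen. Two bonds form, C2-C3 and C8-C9. C4-C7 rises to a double bond, while C2-C4 and C7-C8 each drop to a single bond. C3-C9, drawn triple on the left, is drawn double on the right. Follow the atoms round and you get a ring of six carbons: C2, C3, C9, C8, C7 and C4.

What would you say about the barrier from that alone? The forecaster reasoned that the amide group on C3 would lower the empty orbital of the alkyne and help the reaction. The forecaster judged that group a weaker activator than a ketone or an ester. The forecaster reasoned that the diene would have to reach its cis form at some cost in free energy. The forecaster expected the lost translational and rotational entropy to count in that free energy as well.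

And the two new bonds? The forecaster mistook C3 for the more electrophilic alkyne carbon, which is in fact C9, the one farther from the amide group, and thought that C2, with its methyl group, would be the more nucleophilic end of the diene. The forecaster expected C2-C3 to be the shorter forming bond at the transition state and C8-C9 to trail it. The forecaster assumed that an alkyne of this kind would show roughly average bond development, and so a central transition state.

Now turn to the calculation. The setting, unless another is named: free energy (harmonic, 1 atm), ωB97M-V/def2-TZVP//B3LYP-D3(BJ)/def2-SVP, the gas phase, with a barrier measured from the separated molecules. The path has a single stage.

How high is the climb? Begin with electronic energy, where the step shows a barrier that comes to 10.6 kcal/mol above the separated molecules, in electronic energy at B3LYP-D3(BJ)/def2-SVP in the gas phase. What goes into that figure? The 17.0 kcal/mol of electronic energy to distort partner A, the 10.7 kcal/mol of electronic energy to distort partner B and the electronic interaction energy of -17.1 kcal/mol between them add up to the barrier of 10.6 kcal/mol in electronic energy above the separated molecules at B3LYP-D3(BJ)/def2-SVP in the gas phase. Now take the free energy, where the step has a barrier that comes to 31.6 kcal/mol above the separated molecules, in free energy (harmonic, 1 atm) at ωB97M-V/def2-TZVP//B3LYP-D3(BJ)/def2-SVP in the gas phase. The blind forecast of 27.0 kcal/mol for the barrier in free energy (harmonic, 1 atm) above the separated molecules at ωB97M-V/def2-TZVP//B3LYP-D3(BJ)/def2-SVP in the gas phase proved 4.6 kcal/mol too low.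

Next, look at the geometry of the saddle point. The optimised structure has C2-C3 at 2.44 Å at the transition state. The forecast of 2.15 Å for C2-C3 proved 0.29 Å too short. Turn to the other new bond, and you find C8-C9 at 2.12 Å. The forecast of 2.45 Å for C8-C9 proved 0.33 Å too long. For scale, the ring closes with C2-C3 at 1.51 Å at the product end of the path and C8-C9 at 1.49 Å.

What moves at this point of the path? The calculation locates the saddle point with a single imaginary frequency of 460i cm-1. Of the stretching of the two forming bonds in the imaginary mode, C2-C3 makes up 34%, and of the stretching of the two forming bonds in the imaginary mode, C8-C9 makes up 66%.

How far have the bonds come, then? The charges are IAO charges and the bond orders are of Wiberg's kind, in the IAO basis, at B3LYP-D3(BJ)/def2-SVP. The two new bonds stand at a C2-C3 bond order of 0.23 at the transition state and a C8-C9 bond order of 0.38. Inside partner A you find a C4-C7 bond order of 1.35, a C2-C4 bond order of 1.54 and a C7-C8 bond order of 1.46. Partner B has a C3-C9 bond order of 2.45. C2-C3 has covered 23% of the way to its product bond order, and C8-C9 has covered 36% of the way to its product bond order. On average the two forming bonds stand at 30% of their change in bond order. The blind forecast that the transition state would be central does not hold: the saddle point is early.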